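Notes to self, starting at the reacting atoms as drawn: `[CH:6]#[N+:2][S-:4].CC(=O)O[CH:5]=[C:7](C)C>>CC(=O)O[C@H:5]1[S:4][N:2]=[CH:6][C:7]1(C)C`. As drawn, from left to right, this step is a 1,3-dipolar cycloaddition of a nitrile sulfide to an alkene. The left-hand molecule is the nitrile sulfide itself: C6 carries one hydrogen and is triple-bonded to N2, and S4 is bonded to N2, with the formal plus charge on N2 and the formal minus charge on S4. Its two reacting ends are C6 and S4. The second molecule is an enol acetate. Its C5 carries the acetate oxygen and one hydrogen, its C7 carries two methyl groups, and C7-C5 is the carbon-carbon double bond. The right-hand side is one molecule with no formal charges on it. Two bonds form: C6-C7 and S4-C5. The pairing runs from the sulfur end to the acetate-bearing carbon, and from the hydrogen-bearing end of the nitrile sulfide to the dimethyl carbon. C7-C5 drops to a single bond. C6-N2, drawn triple on the left, is drawn double on the right. No drawn connection is gone. The product ring has five members: one sulfur, one nitrogen and three carbons. C5 is drawn as a stereocentre, with one definite configuration given. Throughout this class two molecules become one; energies, geometries and harmonic frequencies alike come from B3LYP-D3(BJ)/def2-SVP, gas phase; the two reaction energies told here are taken between the separate, relaxed molecules of the two sides, as the product side's energy less the reactant side's; free energies are for ideal gases at 298.15 K, each species at 1 atm. This step's reaction energy: -44.0 kcal/mol in electronic energy, -26.5 kcal/mol in free energy; the correction is +17.5 kcal/mol. +14.5 kcal/mol is the entropy term by itself: two freely moving molecules have become one, which trades translation and rotation for vibration; beside the entropy term stands +3.0 kcal/mol of zero-point energy and thermal enthalpy. Taking every class together, over 22,021 computed steps in which two molecules become one, none larger than 28 non-hydrogen atoms, the correction has a median of +18.1 kcal/mol, and four in five lie between +16.1 kcal/mol and +19.7 kcal/mol; for a similar step of a class not counted here: add 18.1 kcal/mol to its electronic reaction energy; margin 2.0 kcal/mol. That count is mostly of cycloadditions, though, and a whole class of any kind can lie outside its margin, often at about 15 kcal/mol. Within the class, over 792 counted steps, the correction has its median at +17.5 kcal/mol; +16.2 kcal/mol to +18.8 kcal/mol holds four of five; the step told here stands inside that range. The class's rule gives a further step's reaction energy in free energy as its electronic reaction energy plus 17.5 kcal/mol, give or take 1.3 kcal/mol (how far that range reaches from its median); such a margin covers the correction alone and says nothing of how accurate either reaction energy is. On this step, by the count of molecules alone, -44.0 kcal/mol plus 18.1 kcal/mol gives -25.9 kcal/mol, 0.6 kcal/mol from the computed -26.5 kcal/mol: inside the count's margin of 2.0 kcal/mol. With the class's median, -44.0 kcal/mol plus 17.5 kcal/mol, the estimate for this step, -26.5 kcal/mol, meets the computed value to the tenth; of the two the class's rule lands nearer. B3LYP-D3(BJ)/def2-SVP puts this step's electronic reaction energy too high: on the same geometries ωB97M-V/def2-TZVP gives -53.0 kcal/mol.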